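Student: How high is the barrier for this step, and how far does the number differ from one level of theory to the next?

Tutor: In `C[n:5]1[n:9][n:1][c:2](CC(F)F)[n:7]1>>C[N-:5][N+:7]#[C:2]CC(F)F.[N:9]#[N:1]`, two bonds have to break, C2-N1 and N5-N9. Start by reading the left side, `C[n:5]1[n:9][n:1][c:2](CC(F)F)[n:7]1`: C2, N1, N9, N5 and N7 make up a ring of five atoms, with a methyl group on N5 and a difluoroethyl group on C2. Both bonds that break belong to that ring. Cutting them frees N9 and N1 as one small molecule, `[N:9]#[N:1]`, and leaves an open chain, `C[N-:5][N+:7]#[C:2]CC(F)F`, in which the methyl group stays on N5 and the difluoroethyl group stays on C2. No bond forms between atoms that were apart on the left. C2-N7 and N9-N1 are ring bonds on the left, and on the right each is drawn as a triple bond. In the open chain, N5 carries a formal negative charge and N7 a formal positive one.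

The step drawn here, read from left to right, is a loss of dinitrogen from a 2,5-disubstituted tetrazole to a nitrile imine.

Two questions are open now. How high does the saddle point of this step stand above the ring? And how far apart in energy are the two sides of the drawn equation? The saddle point and the minima on both sides were optimised at B3LYP-D3(BJ)/def2-SVP, and every other level here is a single point on those structures. That level of the optimisation comes first.

For the energies, what follows is electronic energy at B3LYP-D3(BJ)/def2-SVP in the gas phase wherever nothing else is named, with each barrier counted from the reactant at its lowest located minimum. Starting from the ring, the calculation gives a barrier in electronic energy above the reactant at its lowest located minimum at B3LYP-D3(BJ)/def2-SVP in the gas phase that comes to 45.6 kcal/mol. For the two sides of the drawn step, the computed result is a 28.5 kcal/mol reaction energy in electronic energy between the separate, relaxed molecules of the two sides at B3LYP-D3(BJ)/def2-SVP in the gas phase.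

Now keep the structures and the functional, and take another basis set: B3LYP-D3(BJ)/6-31G(d). Its single points yield a barrier in electronic energy above the reactant at its lowest located minimum at B3LYP-D3(BJ)/6-31G(d)//B3LYP-D3(BJ)/def2-SVP in the gas phase that comes to 44.3 kcal/mol. For the two sides they yield a 28.8 kcal/mol reaction energy in electronic energy between the separate, relaxed molecules of the two sides at B3LYP-D3(BJ)/6-31G(d)//B3LYP-D3(BJ)/def2-SVP in the gas phase. Set against B3LYP-D3(BJ)/def2-SVP, B3LYP-D3(BJ)/6-31G(d)//B3LYP-D3(BJ)/def2-SVP lowers the barrier, counted from the reactant at its lowest located minimum, by 1.3 kcal/mol, both in electronic energy in the gas phase.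

Then comes a level that differs in functional and in basis set: PBE0-D3(BJ)/def2-TZVP. What do its single points say about the saddle point? They place the step at a barrier in electronic energy above the reactant at its lowest located minimum at PBE0-D3(BJ)/def2-TZVP//B3LYP-D3(BJ)/def2-SVP in the gas phase that comes to 52.0 kcal/mol. For the two sides, the same single points come to a 33.6 kcal/mol reaction energy in electronic energy between the separate, relaxed molecules of the two sides at PBE0-D3(BJ)/def2-TZVP//B3LYP-D3(BJ)/def2-SVP in the gas phase. Set against B3LYP-D3(BJ)/def2-SVP, PBE0-D3(BJ)/def2-TZVP//B3LYP-D3(BJ)/def2-SVP raises the barrier, counted from the reactant at its lowest located minimum, by 6.4 kcal/mol, both in electronic energy in the gas phase. Outside that comparison, ωB97M-V/def2-TZVP, which benchmarks usually find more accurate, gives this step a reaction energy of +28.7 kcal/mol on the same geometries. ωB97M-V/def2-TZVP also gives this step a barrier of 52.8 kcal/mol, though it may overshoot there.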